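In `[CH2:9]=[S+:3][O-:1].CC(=O)[C:6]#[CH:4]>>CC(=O)[C:6]1=[CH:4][O:1][S:3][CH2:9]1` two bonds have to be made, C9-C6 and O1-C4, while C9-S3 drops to a single bond and C6-C4 goes from triple to double. The step drawn here, read from left to right, is a 1,3-dipolar cycloaddition of a sulfine (a thiocarbonyl oxide) to an alkyne.

What are you looking at on the left of the arrow? The sulfine is a chain of three atoms. C9 is a methylene carbon with two hydrogens, drawn with a double bond to S3, and S3 carries a single bond to O1. The formal charges sit on that chain: plus on S3, minus on O1. The two ends of the chain are C9 and O1, and these are the atoms that take on new partners.

And the other molecule? It is a terminal alkyne. C4 is the end carbon and bears one hydrogen; C6 is the inner carbon and bears an acetyl group, whose carbonyl carbon holds a methyl group and a doubly bonded oxygen. The drawn change leaves the acetyl group and that hydrogen untouched.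

Which end of the chain meets which alkyne carbon? As drawn, C9 joins C6, the carbon with the acetyl group, and O1 joins C4, the carbon with the hydrogen. What about S3-O1? You see it drawn single on both sides of the arrow.

What you get is a neutral five-membered ring, closed by the two new bonds, with C6 and C4 as its double bond and the formal charges gone from S3 and O1.

Barriers from the separated molecules, in electronic energy, in the gas phase, on geometries optimised at B3LYP-D3(BJ)/def2-SVP. This step's barrier is 17.7 kcal/mol at M06-2X/def2-TZVP and 18.0 kcal/mol at ωB97M-V/def2-TZVP: it moves by +0.3 kcal/mol. Among the 511 steps of its class computed alike the median move is -0.5 kcal/mol; between -1.1 kcal/mol and +0.2 kcal/mol lie eight of ten: this step lies over the upper end of that span. Between M06-2X/def2-TZVP and ωB97M-V/def2-TZVP the class's median move is small, -0.5 kcal/mol: on a next step of this class computed alike it is the allowance that counts: 0.7 kcal/mol around the barrier at M06-2X/def2-TZVP with the median added, as in eight of ten or more of these steps. For this step the sum did not come within the allowance: 17.2 kcal/mol, 0.8 kcal/mol from its barrier at ωB97M-V/def2-TZVP.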